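`CCOC(=O)[C:9]1=[C:1](C)[CH2:7][C:6](=[O:2])[CH2:5]1>>CCOC(=O)[C:9]([C:1](C)=[CH2:7])=[CH2:5].[C-:6]#[O+:2]`

`CC(=O)c1ccc([C:9]2=[C:1](C)[CH2:7][C:6](=[O:2])[CH2:5]2)cc1>>CC(=O)c1ccc([C:9]([C:1](C)=[CH2:7])=[CH2:5])cc1.[C-:6]#[O+:2]`

The two reactions shown share their class: either one, taken from left to right as drawn, is a cheletropic loss of carbon monoxide from a cyclic ketone to a diene.

Both members have a five-membered cyclic ketone on the left-hand side. Its ring atoms are C9, C1, C7, C6 and C5; C6 is the carbonyl carbon bearing O2, C7 and C5 are the methylene carbons on either side of it, C1 bears a methyl group, and C1-C9 is drawn as a double bond. The right-hand side of both holds two molecules: an open-chain diene and carbon monoxide, the latter made up of C6 and O2. The bonds C7-C6 and C5-C6 break, and the ring is gone. C7-C1 rises to a double bond, C9-C5 rises to a double bond, and C1-C9 drops to a single bond, with C7 and C5 as the methylene ends of the diene. C6-O2 is drawn double in the ketone and triple in carbon monoxide, with a formal negative charge on C6 and a formal positive charge on O2.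

The one group that is changed stands on C9. In the ethoxycarbonyl member, C9 bears an ester group through its carbonyl carbon. In the 4-acetylphenyl member, C9 bears a benzene ring through one ring carbon, and the acetyl group stands across that ring from C9. On both sides of each reaction the group is bonded directly to C9, an atom whose bonds change. On the left-hand side C5 separates C9 from C6; on the right-hand side C9 is an inner carbon of the diene, bonded to C1 and C5.

The four numbers rest on the structures optimised at B3LYP-D3(BJ)/def2-SVP; the four reaction energies are electronic energies, computed for the gas phase; either member's reaction energy is a difference between the separate, relaxed molecules of the two sides: right-hand side less left-hand side; lower means more negative or less positive, and a lower member is named only where the two differ by more than 1.0 kcal/mol.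

The ethoxycarbonyl member has a reaction energy of 35.9 kcal/mol at B3LYP-D3(BJ)/def2-SVP, the 4-acetylphenyl member one of 32.8 kcal/mol: the 4-acetylphenyl member is lower in reaction energy by 3.1 kcal/mol.

The reaction energies at B3LYP-D3(BJ)/def2-TZVP are 29.7 kcal/mol (the ethoxycarbonyl member) and 26.2 kcal/mol (the 4-acetylphenyl member): a difference of 3.5 kcal/mol, and the 4-acetylphenyl member lies lower.

Run the 4-acetylphenyl member's reaction forwards and the ethoxycarbonyl member's backwards, on paper: the energy of that exchange is the 4-acetylphenyl member's reaction energy less the ethoxycarbonyl member's.

On going from B3LYP-D3(BJ)/def2-SVP to B3LYP-D3(BJ)/def2-TZVP the reaction energy of the ethoxycarbonyl member shifts by -6.2 kcal/mol, the one of the 4-acetylphenyl member by -6.6 kcal/mol; the difference between the two changes by 0.4 kcal/mol, from -3.1 kcal/mol to -3.5 kcal/mol.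

For 320 pairs from 264 reactions of the class, a reaction energy shifts by 6.2 kcal/mol in the median, a difference by 0.3 kcal/mol (sizes only); eight in ten differences change by 0.7 kcal/mol at most; a lower member can be named at B3LYP-D3(BJ)/def2-SVP in 192 pairs: at B3LYP-D3(BJ)/def2-TZVP the same member is lower in 162, the other in 1, and the call is too close in 29; this pair is part of that count.

In the case of one more pair from this class, take the difference as it stands at B3LYP-D3(BJ)/def2-SVP and use that value at B3LYP-D3(BJ)/def2-TZVP: eight pairs out of ten stay within 0.7 kcal/mol; of the 192 ranked pairs the ranking survives in 162; the 0.3 kcal/mol of a difference compares with 6.2 kcal/mol for a reaction energy on its own: at least double; what is measured is the change of level, not the error of either level.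

For this pair the rule is off by 0.4 kcal/mol, a miss within the 0.7 kcal/mol that covers eight pairs in ten; and the 4-acetylphenyl member keeps the lower reaction energy from B3LYP-D3(BJ)/def2-SVP to B3LYP-D3(BJ)/def2-TZVP.

How often such an estimate holds was counted on some computed cases of the class; for further cases it may hold less often.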